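The question: what happens to the bonds between the labelled atoms in the step `C/[N:9]=[C:3](\c1ccc(-c2ccncc2)cc1)[N:6]=[N+:5]=[N-:2]>>C[n:9]1[c:3](-c2ccc(-c3ccncc3)cc2)[n:6][n:5][n:2]1`? As drawn, from left to right, this step is an azide-tetrazole ring closure.

A methyl group sits on N9, the imine nitrogen. C3, its partner in the drawn carbon-nitrogen double bond, carries a benzene ring, and the para position of that ring holds a pyridine ring, linked through the carbon opposite the pyridine nitrogen. The azide group also stands on C3, attached through N6, with N5 in the middle of the three-nitrogen chain and N2 at its end. A formal positive charge is drawn on N5 and a formal negative charge on N2.

The product is an isomer of the reactant: a tetrazole, with a five-membered ring of one carbon and four nitrogens, drawn with no formal charge on any atom. The atoms of the new ring are N9, C3, N6, N5 and N2. One bond forms, N9-N2, and no bond breaks. N2, a terminal atom with one neighbour in the reactant, becomes a ring atom with two. N9 has two neighbours in the reactant and three in the product, the methyl group among them.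

The class is one in which one molecule becomes another; the two reaction energies told here are taken between the reactant and the product, each at its lowest located minimum, as the product side's energy less the reactant side's; everything here is at B3LYP-D3(BJ)/def2-SVP in the gas phase, the geometries and harmonic frequencies too. For this step the calculation gives a reaction energy of -18.0 kcal/mol in electronic energy and of -16.3 kcal/mol with zero-point energy: its correction is +1.7 kcal/mol. Every vibration keeps some energy even at absolute zero, its zero-point energy; as many molecules leave as entered, and what changes is how stiff the vibrations are. Over 14,077 computed steps of every class in which one molecule becomes another (up to 26 non-hydrogen atoms), the median of the corrections is 0.0 kcal/mol and four in five fall between -0.9 kcal/mol and +1.8 kcal/mol; where no class is known, nothing is added to the electronic reaction energy; keep a margin of 1.8 kcal/mol. In this class by itself 401 steps are counted: a median correction of +1.0 kcal/mol, with four in five from +0.9 kcal/mol to +1.7 kcal/mol; the step told here stands at the upper end of that range. To estimate the reaction energy with zero-point energy of a further step of this class, add 1.0 kcal/mol to its electronic reaction energy and allow 0.7 kcal/mol (how far that range reaches from its median); such a margin covers the correction alone and says nothing of how accurate either reaction energy is. This step by the coarser rule: -18.0 kcal/mol unchanged, against -16.3 kcal/mol from the calculation, a gap of 1.7 kcal/mol, inside that rule's margin of 1.8 kcal/mol. By the class's median, -18.0 kcal/mol plus 1.0 kcal/mol, the estimate for this step is -17.0 kcal/mol: a gap of 0.7 kcal/mol to the computed -16.3 kcal/mol, inside the class's margin of 0.7 kcal/mol; on this step the class's rule is the closer of the two.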